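In `CO[C:6]1=[CH:7][C:4](=O)[C@@H:8]1[Si](C)(C)C` the ring carbon C4 carries the carbonyl oxygen, its neighbour C8 carries one hydrogen and the trimethylsilyl group, and C6, bonded to C8 and doubly bonded to C7, carries the methoxy group. C7 bears one hydrogen and links C6 to C4. The ring of this molecule has four atoms. Opening it at C4-C8 gives the step as drawn, `CO[C:6]1=[CH:7][C:4](=O)[C@@H:8]1[Si](C)(C)C>>CO/[C:6]([CH:7]=[C:4]=O)=[CH:8]\[Si](C)(C)C`. As drawn, C4-C8 is the bond that breaks, and no atom pair that was unbonded in the ring becomes bonded. In the same step C4-C7 rises to a double bond, C6-C8 rises to a double bond, and C7-C6 drops to a single bond. The chain that results ends in a ketene unit at C4 and holds an alkene between C6 and C8, with the methoxy group on one carbon and the trimethylsilyl group on the other.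

That alkene is drawn in two forms, and these name the two paths: the Z-alkene `CO/[C:6]([CH:7]=[C:4]=O)=[CH:8]\[Si](C)(C)C` and the E-alkene `CO/[C:6]([CH:7]=[C:4]=O)=[CH:8]/[Si](C)(C)C`. Both paths start from the same reactant and change the same bonds. What separates them is the arrangement at C6-C8 in the product. By bond order is meant the Wiberg bond order in the IAO basis, at B3LYP-D3(BJ)/def2-SVP. How far has C4-C8 stretched at each transition state, and how much of its change in bond order has it made there? How high is each barrier, and which path is favoured?

The Z-alkene path comes first. Its optimised saddle point shows a C4-C8 distance of 2.17 Å at the Z-alkene transition state. At this structure, C4-C8 stands at 60% of its change in bond order. The E-alkene path has a transition state of its own, and the calculation places there a C4-C8 distance of 2.20 Å at the E-alkene transition state. On this path, C4-C8 stands at 62% of its change in bond order.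

Now the energies of the two saddle points. For these, the level here is ωB97M-V/def2-TZVP//B3LYP-D3(BJ)/def2-SVP in the gas phase and the kind of energy electronic energy, save where another is named; a barrier is measured from the reactant at its lowest located minimum. Comparing the two alkenes, from the Z-alkene path to the E-alkene path the barrier in electronic energy above the reactant at its lowest located minimum at ωB97M-V/def2-TZVP//B3LYP-D3(BJ)/def2-SVP in the gas phase goes down by 2.4 kcal/mol, from 26.1 kcal/mol to 23.7 kcal/mol. As the verdict of the calculation, the E-alkene path is favoured over the Z-alkene path, of the paths computed.

How do the two saddle points stand along the breaking bond? The share of its change in bond order that C4-C8 has made at the Z-alkene transition state, 60%, and that at the E-alkene transition state, 62%, are about the same. As for the place of each on its own path, the Z-alkene transition state is central, and the E-alkene transition state is late.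

Where do the two products lie relative to the reactant? The reaction energy in electronic energy between the reactant and the product, each at its lowest located minimum at ωB97M-V/def2-TZVP//B3LYP-D3(BJ)/def2-SVP in the gas phase on the E-alkene path, 3.0 kcal/mol, is lower than that on the Z-alkene path, 6.7 kcal/mol.

One further comparison concerns the method used for the geometries. The barrier in electronic energy above the reactant at its lowest located minimum at B3LYP-D3(BJ)/def2-SVP in the gas phase on the Z-alkene path, 22.9 kcal/mol, is higher than that on the E-alkene path, 21.1 kcal/mol.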